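What does the step `[CH:2]#[N+:6][CH2-:7].CS[C:3](C)=[CH2:4]>>CS[C@@:3]1(C)[CH:2]=[N:6][CH2:7][CH2:4]1` change at its reacting atoms, and between which labelled atoms? As drawn, from left to right, this step is a 1,3-dipolar cycloaddition of a nitrile ylide to an alkene. On the alkene `[CH2:4]=[C:3](C)SC`, C3 carries a methylthio group and a methyl group, and C4 is an unsubstituted methylene end. The nitrile ylide `[CH:2]#[N+:6][CH2-:7]` has its two ends at C2, a carbon with one hydrogen, and C7, a methylene carbon with the formal negative charge; the formal positive charge stands on N6 between them. Two bonds form: C2-C3, from the hydrogen-bearing end of the ylide to the substituted alkene carbon, and C7-C4, from the methylene end of the ylide to the methylene end of the alkene. C3-C4 drops to a single bond. The carbon-nitrogen triple bond of the ylide is a double bond on the product side, and both formal charges are gone. The product `CS[C@@:3]1(C)[CH:2]=[N:6][CH2:7][CH2:4]1` is one neutral molecule, a five-membered ring, and C3 in it is a stereocentre with one drawn configuration. Throughout this class two molecules become one; a single level serves throughout, B3LYP-D3(BJ)/def2-SVP in the gas phase, for geometries and harmonic frequencies too; each reaction energy is the difference between the separate, relaxed molecules of the two sides: what the product side has, less what the reactant side has; each species counts as an ideal gas at 1 atm, 298.15 K. The electronic reaction energy of this step, -70.6 kcal/mol, becomes -50.9 kcal/mol in free energy: the correction amounts to +19.7 kcal/mol. By itself the entropy term is +14.9 kcal/mol: of two molecules' translation and rotation only one molecule's is left in the product; beside the entropy term stands +4.8 kcal/mol of zero-point energy and thermal enthalpy. Over all 22,021 computed steps in which two molecules become one, whatever their class, none larger than 28 non-hydrogen atoms, around a median of +18.1 kcal/mol, four in five of the corrections lie from +16.1 kcal/mol to +19.7 kcal/mol; where no class is known, add 18.1 kcal/mol to the electronic reaction energy and keep a margin of 2.0 kcal/mol. That count is mostly of cycloadditions, though, and a whole class of any kind can lie outside its margin, often at about 15 kcal/mol. Among 262 counted steps of this class the median correction is +19.4 kcal/mol; +18.3 kcal/mol to +20.3 kcal/mol holds four in five; the step told here stands inside that range. To estimate the reaction energy in free energy of a further step of this class, add 19.4 kcal/mol to its electronic reaction energy and allow 1.1 kcal/mol, as far as that range reaches from the median; neither margin says how accurate a reaction energy is at this level: each measures the spread of the correction. Worked on this step, the rule by the count of molecules gives -52.5 kcal/mol; computed: -50.9 kcal/mol; 1.6 kcal/mol apart, inside the count's margin of 2.0 kcal/mol. With the class known, -70.6 kcal/mol plus 19.4 kcal/mol comes to -51.2 kcal/mol, which leaves 0.3 kcal/mol to the computed -50.9 kcal/mol, inside the class's margin of 1.1 kcal/mol; of the two the class's rule lands nearer.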